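`O=[C:7]=[CH:9]Br.FC(F)(F)[CH:6]=[O:3]`

Bonds to make: C9-C6 and C7-O3. Nothing breaks outright. C9-C7 drops to a single bond, and C6-O3 drops to a single bond. The two partners are `O=[C:7]=[CH:9]Br`, with the bromine and one hydrogen on C9 and an outer oxygen on C7, and `FC(F)(F)[CH:6]=[O:3]`, with the trifluoromethyl group on C6 and O3 double-bonded to it. In `O=[C:7]1[C@@H:9](Br)[C@H:6](C(F)(F)F)[O:3]1` the atoms C7, C9, C6 and O3 make a four-membered ring. The bromine stays on C9, the trifluoromethyl group stays on C6, and C7 keeps its outer oxygen.

Note to self on where the structures come from: the saddle point and the minima on both sides were optimised at B3LYP-D3(BJ)/def2-SVP, in gas phase. Each other level for this step is a single point on those geometries: B3LYP-D3(BJ)/6-31G(d), PBE0-D3(BJ)/def2-SVP and ωB97X-D/def2-SVP.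

So the open questions for this one saddle point are plain. What does each of the other levels do to the barrier, in which direction and by how much? How high is the barrier at each level? And what is the reaction energy at each of them?

One convention for everything below: unless something else is named, an energy here is an electronic energy at B3LYP-D3(BJ)/def2-SVP in the gas phase, and a barrier is counted from the separated molecules.

Shifts come ahead of the barriers. Start with the level that shares its functional with the geometry's level and differs in basis set: in electronic energy in the gas phase, the change from B3LYP-D3(BJ)/def2-SVP to B3LYP-D3(BJ)/6-31G(d)//B3LYP-D3(BJ)/def2-SVP lowers the barrier, counted from the separated molecules, by 2.2 kcal/mol. The remaining two share the basis set of the geometry's level and differ in functional. For the second level on my list, in electronic energy in the gas phase, the change from B3LYP-D3(BJ)/def2-SVP to PBE0-D3(BJ)/def2-SVP//B3LYP-D3(BJ)/def2-SVP lowers the barrier, counted from the separated molecules, by 1.5 kcal/mol. For the third, in electronic energy in the gas phase, the change from B3LYP-D3(BJ)/def2-SVP to ωB97X-D/def2-SVP//B3LYP-D3(BJ)/def2-SVP raises the barrier, counted from the separated molecules, by 4.2 kcal/mol.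

Now the barriers themselves, in that order. The calculation gives the step a 13.3 kcal/mol barrier in electronic energy above the separated molecules at B3LYP-D3(BJ)/def2-SVP in the gas phase. Next on the list stands an 11.1 kcal/mol barrier in electronic energy above the separated molecules at B3LYP-D3(BJ)/6-31G(d)//B3LYP-D3(BJ)/def2-SVP in the gas phase. Then comes an 11.8 kcal/mol barrier in electronic energy above the separated molecules at PBE0-D3(BJ)/def2-SVP//B3LYP-D3(BJ)/def2-SVP in the gas phase. The list closes with a 17.5 kcal/mol barrier in electronic energy above the separated molecules at ωB97X-D/def2-SVP//B3LYP-D3(BJ)/def2-SVP in the gas phase.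

The other end of the step still needs writing down: the ring product against the two partners. The step has a reaction energy in electronic energy between the separate, relaxed molecules of the two sides at B3LYP-D3(BJ)/def2-SVP in the gas phase that comes to -40.7 kcal/mol. Beside it goes a reaction energy in electronic energy between the separate, relaxed molecules of the two sides at B3LYP-D3(BJ)/6-31G(d)//B3LYP-D3(BJ)/def2-SVP in the gas phase that comes to -42.2 kcal/mol. Then comes a reaction energy in electronic energy between the separate, relaxed molecules of the two sides at PBE0-D3(BJ)/def2-SVP//B3LYP-D3(BJ)/def2-SVP in the gas phase that comes to -48.8 kcal/mol. Closing the list is a reaction energy in electronic energy between the separate, relaxed molecules of the two sides at ωB97X-D/def2-SVP//B3LYP-D3(BJ)/def2-SVP in the gas phase that comes to -45.4 kcal/mol.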